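The forecaster could see the drawn structures and the bonds that change, and it could see no number from the calculation. No energy, length or bond order lay before it. Two molecules join into one ring in the step `Fc1c(F)c(F)c([N:2]=[N+:3]=[N-:1])c(F)c1F.CCO[C:4](C)=[CH2:5]>>CCO[C@@:4]1(C)[N:1]=[N:3][N:2](c2c(F)c(F)c(F)c(F)c2F)[CH2:5]1`. As drawn, from left to right, this step is a 1,3-dipolar cycloaddition of an azide to an alkene. Partner A is `[N-:1]=[N+:3]=[N:2]c1c(F)c(F)c(F)c(F)c1F`, which bears N1, N2 and N3, and partner B is `[CH2:5]=[C:4](C)OCC`, which bears C4 and C5. N2 carries the pentafluorophenyl ring, C4 carries the methyl and ethoxy groups, and C5 is the methylene end of the alkene. Two bonds form, N2-C5 and N1-C4, and the product ring holds five atoms.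

The forecaster reasoned that the pentafluorophenyl ring would pull electron density out of partner A and that the ethoxy group would push it into partner B. It expected a step easier than for an unactivated pair. The gain should stay limited because the drawn orientation would keep the most nucleophilic carbon away from the most electrophilic nitrogen. The forecaster expected the two forming bonds to be clearly unequal. C5 should have the largest coefficient in the filled orbital and should be the easier end to reach, so N2-C5 was expected to be considerably advanced. C4 should be harder to reach, and any positive character there should find help from the oxygen lone pair, so N1-C4 was expected to trail. The forecaster concluded that one advanced bond and one weak bond would make a central transition state.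

Now the structure itself. The path runs in one stage, and at the saddle point the reacting atoms form a ring of five atoms, with a single imaginary frequency of 352i cm-1. The optimised structure has N2-C5 measuring 2.14 Å at the transition state. The forecast of 2.15 Å for N2-C5 was 0.01 Å too long, which counts as a hit. At the other end of the ring stands N1-C4 measuring 2.18 Å. The forecast of 2.45 Å for N1-C4 was 0.27 Å too long. For scale, the finished ring has N2-C5 measuring 1.46 Å at the product end of the path and N1-C4 measuring 1.50 Å.

Lengths alone leave open how far the bonding has gone. Charges are IAO charges and bond orders are Wiberg bond orders in the IAO basis, at B3LYP-D3(BJ)/def2-SVP. The bond order of N2-C5 at the transition state, 0.33, and that of N1-C4, 0.32, are about the same. Inside the two partners the saddle point shows an N2-N3 bond order of 1.35 at the transition state, a C5-C4 bond order of 1.45 and an N1-N3 bond order of 2.08. On average the two forming bonds stand at 34% of their change in bond order. The blind forecast that the transition state would be central does not hold: the transition state is early.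

What remains is the price of reaching that structure. Unless the sentence names something else, read every energy as electronic energy at B3LYP-D3(BJ)/def2-TZVP on geometries from B3LYP-D3(BJ)/def2-SVP in the gas phase and every barrier as measured from the separated molecules. A chemist can split the price into bending each molecule and the attraction between the bent pair. The 23.9 kcal/mol of electronic energy to distort partner A, the 12.7 kcal/mol of electronic energy to distort partner B and the electronic interaction energy of -19.3 kcal/mol between them add up to the barrier of 17.3 kcal/mol in electronic energy above the separated molecules at B3LYP-D3(BJ)/def2-SVP in the gas phase. Over the whole step the calculation gives a reaction energy of -17.5 kcal/mol between the separate, relaxed molecules of the two sides, in electronic energy at B3LYP-D3(BJ)/def2-TZVP//B3LYP-D3(BJ)/def2-SVP in the gas phase. Then comes the climb, taken with several methods. One set of structures, the saddle point and the minima on both sides as optimised at B3LYP-D3(BJ)/def2-SVP, gives a barrier in electronic energy above the separated molecules in the gas phase of 17.3 kcal/mol at B3LYP-D3(BJ)/def2-SVP, 22.7 kcal/mol at ωB97X-D/6-311+G(d,p), 22.4 kcal/mol at ωB97X-D/def2-SVP, 26.4 kcal/mol at ωB97X-D/def2-TZVP and 21.0 kcal/mol at B3LYP-D3(BJ)/def2-TZVP. The blind forecast of 17.0 kcal/mol for the barrier in electronic energy above the separated molecules at B3LYP-D3(BJ)/def2-TZVP//B3LYP-D3(BJ)/def2-SVP in the gas phase was 4.0 kcal/mol too low. On the same geometries the more reliable ωB97M-V/def2-TZVP gives this step a barrier of 24.3 kcal/mol and a reaction energy of -27.6 kcal/mol.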